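`C[SiH:6](C)[O:4]/[C:8](C(F)(F)F)=[CH:9]\[C:2](c1ccco1)=[O:3]>>C[SiH:6](C)[O:3]/[C:2](c1ccco1)=[CH:9]\[C:8](C(F)(F)F)=[O:4]`

`C[SiH:6](C)[O:4]/[C:8](C(F)(F)F)=[CH:9]\[C:2](C(F)F)=[O:3]>>C[SiH:6](C)[O:3]/[C:2](C(F)F)=[CH:9]\[C:8](C(F)(F)F)=[O:4]`

The two reactions drawn here belong to one class: read from left to right, each is a 1,5-shift of a silyl group between the two oxygens of a silyl enol ether of a 1,3-dicarbonyl compound.

In both reactions the same chain of five atoms carries the chemistry: O4, C8, C9, C2 and O3, in that order. C8 bears a trifluoromethyl group, C9 bears one hydrogen, and O4 bears a dimethylsilyl group, whose silicon Si6 holds two methyl groups and one hydrogen. In each reactant a double bond joins C8 and C9, and C2 is a ketone carbon, double-bonded to O3. One end of the chain is a silyl enol ether and the other a ketone. The 2-furyl member and the difluoromethyl member make and break the same bonds: O3-Si6 forms and O4-Si6 breaks. In the same step C2-C9 rises to a double bond, C8-O4 rises to a double bond, O3-C2 drops to a single bond and C9-C8 drops to a single bond. The one group that differs sits on C2. In the 2-furyl member it is a five-membered furan ring with one oxygen, joined to C2 through the ring carbon beside that oxygen. In the difluoromethyl member it is a single carbon bearing two fluorines and one hydrogen. C2 forms no bond to silicon; it is the neighbour of O3, the atom that receives Si6, and lies three bonds from O4. In each product the silyl group sits on O3, the enol ether double bond joins C2 and C9, and C8 is a ketone carbon carrying the trifluoromethyl group.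

A barrier means, for both members, the height above the reactant at its lowest located minimum; no lower barrier is named where the two lie within 1.0 kcal/mol; one set of geometries, from the gas phase, serves both media; the numbers compared are electronic energies at B3LYP-D3(BJ)/def2-SVP. The 2-furyl member comes to a barrier of 8.6 kcal/mol in the gas phase, the difluoromethyl member to one of 11.0 kcal/mol: the two lie 2.4 kcal/mol apart, and the 2-furyl member has the lower barrier. The 2-furyl member's barrier stands at 8.5 kcal/mol and the difluoromethyl member's at 10.9 kcal/mol in a conductor-like polarizable continuum model of toluene; the 2-furyl member's is the lower by 2.4 kcal/mol. The 2-furyl member's barrier moves by -0.1 kcal/mol from the gas phase to the conductor-like model of toluene, the difluoromethyl member's by -0.1 kcal/mol: taken as the difluoromethyl member's barrier less the 2-furyl member's, the gap is +2.4 kcal/mol before the change and after, no move to the tenth. Over 42 counted pairs, made of 51 reactions of this class, a barrier's move has a median size of 0.5 kcal/mol, a gap's move one of 0.1 kcal/mol, and eight of ten gaps move by no more than 0.4 kcal/mol; the order that is called in the gas phase, in 16 pairs, stands in the conductor-like model of toluene in 14, is turned round in none and is too close to call in 2; this pair is one of those counted. For a further pair of this class, the gap in the conductor-like model of toluene is usually found within 0.4 kcal/mol of the gap in the gas phase; a single barrier is another matter: its median move, 0.5 kcal/mol, is at least twice the gap's, 0.1 kcal/mol; how true the continuum model is lies outside these numbers. Here the gap moves by 0.0 kcal/mol and so lies within the 0.4 kcal/mol that eight of ten keep; the 2-furyl member has the lower barrier in the gas phase and in the conductor-like model of toluene alike: the order holds.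

How often such an estimate holds was counted on some computed cases of the class; for further cases it may hold less often.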